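In `C[C@@H]1[C@@H](C(F)(F)F)[C@:5]2(C)[N:1]=[N:6][C@H:9]1[N:7]=[N:3]2>>C[C@@H]1[C@@H](C(F)(F)F)[C:5](C)=[N:1][N:6]=[CH:9]1.[N:7]#[N:3]`, which bonds have to be broken and made, and what is each molecule on the two sides?

Two bonds have to break, C5-N3 and N7-C9. As drawn, from left to right, this step is a retro-Diels-Alder loss of dinitrogen from the bridged adduct of an azine and an alkene or allene.

The reactant, `C[C@H]1[C@H:9]2[N:6]=[N:1][C@:5](C)([N:3]=[N:7]2)[C@@H]1C(F)(F)F`, is a bridged bicyclic molecule with C5 and C9 as its bridgeheads. C5 carries a methyl group and C9 a hydrogen. Three bridges of two atoms each run between these bridgeheads. One is the pair N1 and N6, joined by a double bond, and another is the pair N3 and N7, also joined by a double bond. The third is a pair of saturated carbons: the one bearing the trifluoromethyl group stands on the C5 side, and the one bearing a methyl group stands on the C9 side.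

The product side holds two molecules. One is dinitrogen, `[N:7]#[N:3]`, built from N3 and N7, and N3-N7 is drawn double in the reactant and triple here. The other is `C[C:5]1=[N:1][N:6]=[CH:9][C@H](C)[C@H]1C(F)(F)F`, a six-membered ring of C5, N1, N6, C9 and the two saturated carbons. The products contain no bond between atoms that were unbonded in the reactant. C5-N1 rises to a double bond, and so does C9-N6. N6-N1 drops to a single bond.

The class is one in which one molecule becomes two; the level is B3LYP-D3(BJ)/def2-SVP in the gas phase, for geometries and harmonic frequencies too; a reaction energy here is the product side's energy less the reactant side's, taken between the separate, relaxed molecules of the two sides. For this step the calculation gives a reaction energy of -32.7 kcal/mol in electronic energy and of -36.6 kcal/mol with zero-point energy: its correction is -3.9 kcal/mol. Zero-point energy is what vibrations hold even at absolute zero; where one molecule splits, some of its vibrations turn into translation and rotation of the two parts, which takes from the product side's zero-point energy. Over 8,144 computed steps of every class in which one molecule becomes two (up to 24 non-hydrogen atoms), the correction has a median of -3.8 kcal/mol, and four in five lie between -5.0 kcal/mol and -2.4 kcal/mol; a step of an unknown class can go by this: take 3.8 kcal/mol off its electronic reaction energy, give or take 1.4 kcal/mol. Narrowed to this class (538 counted steps) the median correction is -4.1 kcal/mol and four in five fall between -4.4 kcal/mol and -3.8 kcal/mol; this step lies inside that range. To estimate the reaction energy with zero-point energy of a further step of this class, take 4.1 kcal/mol off its electronic reaction energy and allow 0.3 kcal/mol (how far that range reaches from its median); a margin here is on the correction alone, not on the reaction energy's own accuracy. Worked on this step, the rule by the count of molecules gives -36.5 kcal/mol; computed: -36.6 kcal/mol; 0.1 kcal/mol apart, inside the count's margin of 1.4 kcal/mol. The class's rule, worked likewise: -32.7 kcal/mol less 4.1 kcal/mol gives -36.8 kcal/mol, 0.2 kcal/mol from the computed -36.6 kcal/mol, inside the class's margin of 0.3 kcal/mol; the nearer estimate is the coarser one.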